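Look at this case with me. You have one starting structure, `CC(=O)O[C@H]1C(=O)C(C)=C1C`, a four-membered ring with a ketone in it, and two paths lead away from it. Here it is again with its reacting atoms labelled: `CC(=O)O[C@H:9]1[C:1](=O)[C:2](C)=[C:8]1C`. Read the labels off with care. C1 is the carbonyl carbon. C2 and C8 share the ring double bond, and each bears a methyl group. C9 closes the ring between C1 and C8, and it bears a hydrogen and the acetoxy group.

What has to happen when this ring opens? C1-C9 breaks. C8-C9 rises to a double bond. C2-C8 drops to a single bond. C1-C2 rises to a double bond, and with the oxygen on C1 that leaves a ketene at the end of the new chain. The bonds to the acetoxy group stay as they are.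

Where, then, is the fork? Both paths change the same bonds, and you tell them apart by the name of the new alkene. The Z-alkene path runs `CC(=O)O[C@H:9]1[C:1](=O)[C:2](C)=[C:8]1C>>CC(=O)O/[CH:9]=[C:8](/C)[C:2](C)=[C:1]=O`, and the E-alkene path runs `CC(=O)O[C@H:9]1[C:1](=O)[C:2](C)=[C:8]1C>>CC(=O)O/[CH:9]=[C:8](\C)[C:2](C)=[C:1]=O`. Work out the names yourself. On C9 the acetoxy group outranks the hydrogen, and on C8 the chain through C2 outranks the methyl group. The Z-alkene therefore has the acetoxy group on the same side of the new double bond as C2, and the E-alkene has it on the same side as the methyl group of C8.

That leaves you with three questions. How far has the breaking bond come at each transition state? How high is each barrier? And how do the two transition states compare?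

Start with the breaking bond, and with the measure for it: by bond order is meant the Wiberg bond order in the IAO basis, at B3LYP-D3(BJ)/def2-SVP. Now walk up each path to its saddle point. The calculation finds that C1-C9 has covered 60% of the way to its product bond order at the Z-alkene transition state. And on the other path? There, C1-C9 has covered 59% of the way to its product bond order at the E-alkene transition state.

How high are the two barriers? For every energy from here on, keep one convention in mind: energies are given in electronic energy at ωB97M-V/def2-TZVP//B3LYP-D3(BJ)/def2-SVP in the gas phase, unless something else is named, and a barrier is counted from the reactant at its lowest located minimum. Setting the two computed barriers side by side, from the Z-alkene path to the E-alkene path the barrier in electronic energy above the reactant at its lowest located minimum at ωB97M-V/def2-TZVP//B3LYP-D3(BJ)/def2-SVP in the gas phase goes down by 10.7 kcal/mol, from 40.0 kcal/mol to 29.3 kcal/mol. Where does that leave the fork? The E-alkene path is favoured over the Z-alkene path, of the paths computed.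

Now look at the far side of each path. How do the two products sit against the reactant? In the calculation, the reaction energy in electronic energy between the separate, relaxed molecules of the two sides at ωB97M-V/def2-TZVP//B3LYP-D3(BJ)/def2-SVP in the gas phase on the Z-alkene path, 5.6 kcal/mol, and that on the E-alkene path, 5.1 kcal/mol, are about the same.

Back to the two saddle points, then. How do they compare at the breaking bond? The share of its change in bond order that C1-C9 has made at the Z-alkene transition state, 60%, and that at the E-alkene transition state, 59%, are about the same. And where does each one stand along its own path? The Z-alkene transition state is late, and the E-alkene transition state is central.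

One more pair remains for you to read, the barriers from the method used for the geometries: the barrier in electronic energy above the reactant at its lowest located minimum at B3LYP-D3(BJ)/def2-SVP in the gas phase on the Z-alkene path, 36.0 kcal/mol, is higher than that on the E-alkene path, 25.1 kcal/mol.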